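How high is the barrier when the amide group of each of these two molecules turns about its carbon-nitrogen bond? The neural network potential OrbMol v2 yielded energies and structures. An answer begins with the drawings and the atoms that carry labels. Take molecule A, `O=C1c2ccccc2C(=[O:6])N1Cc1cc(Cl)cc[c:7]1[NH:2][C:3](c1ccc[o:4]1)=[O:5]`. Its carbonyl carbon C3 holds O5 and a furan ring, attached at the ring carbon bonded to O4. N2 holds H2 and C7 of a benzene ring. The ring carbon next to C7 bears a methylene group that leads to the nitrogen of a phthalimide, and O6 is one of the phthalimide carbonyl oxygens, while a chlorine sits across the ring from C7. Now turn to molecule B, `Cc1ccc(C)c(-c2c[nH:9][c:11]([NH:8][C:10](c3ccc(S(=O)(=O)N4CCCCC4)cc3)=[O:13])n2)c1`. Its carbonyl carbon C10 holds O13 and a benzene ring, which bears a sulfonyl group on its far side, with a piperidine ring on the sulfur. N8 holds H8 and C11 of an imidazole ring. C11 lies between two ring nitrogens, and one of them carries H9, while a dimethylphenyl group sits on the ring carbon bonded to the other. In each the step is a turn around the bond from carbon to nitrogen in an N-aryl amide. In both drawings the moving bond joins a carbonyl carbon to a nitrogen that holds one hydrogen and one aromatic ring carbon, and each carbonyl carbon also holds an aromatic ring. The drawings part in the rings: molecule A has a furan on the carbonyl side and a benzene ring on the nitrogen side, whereas molecule B has a benzene ring on the carbonyl side and an imidazole on the nitrogen side. Molecule A comes first. In the starting form C7 of molecule A stands on the side of O5, and in the final form H2 does. Gas-phase electronic energy is meant, measured from the starting minimum. The path climbs to a saddle point 14.6 kcal/mol above the start for molecule A. Each barrier comes from one starting conformer only. C3-N2 of molecule A goes from 1.36 Å in the starting form to 1.44 Å at the top of the barrier and to 1.37 Å in the final form. The distance H2···O6 of molecule A reads 2.1 Å at the top of the barrier, against 3.0 Å in the starting form and 2.8 Å in the final form. The contact H2···O4 of molecule A is 2.3 Å in the starting form, 3.4 Å at the top of the barrier and 3.9 Å in the final form. Counted from the start, the final form of molecule A is 2.1 kcal/mol higher. The potential was built to copy ωB97M-V with def2-TZVPD. Molecule B follows in the same order of reading. In the starting form C11 of molecule B stands on the side of O13, and in the final form H8 does. Its route crosses a saddle point 19.7 kcal/mol above the start for molecule B. One transition state was located per molecule, and others may exist. C10-N8 of molecule B goes from 1.36 Å in the starting form to 1.45 Å at the top of the barrier and to 1.39 Å in the final form. A turn about C11-N8 of molecule B comes with the motion. In the starting form H9···O13 of molecule B is 2.1 Å, at the top of the barrier 4.1 Å, in the final form 4.8 Å. Counted from the start, the final form of molecule B is 3.0 kcal/mol higher. Molecule A passes over a barrier 5.1 kcal/mol lower than that of molecule B. The two axes carry different neighbours: a furan and a phthalimide in one drawing, a sulfonyl benzene ring and an imidazole in the other. These are different molecules, so a gap in barrier need not come from the axis alone.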